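The forecaster could see the two structures, the bonds that change, the level and the medium. It could see no number of the calculation: no energy, no length, no charge.

The step as drawn is `COC(OC)[C:4](=[O:5])[SiH3:8]>>COC(OC)[C:4][O:5][SiH3:8]`. The step drawn here, read from left to right, is a 1,2-shift of silicon from carbon to oxygen in an acylsilane. In the drawing, C4 carries O5, the silyl group and a carbon bearing two methoxy groups. Si8-C4 breaks, Si8-O5 forms, and C4-O5 drops to a single bond. On the right-hand side C4 has two neighbours, and O5 stands between C4 and silicon.

Where should the saddle point lie on the way across? The forecaster reasoned that a product with a two-coordinate carbon would lie above the reactant. It concluded that the transition state should resemble the product and be late.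

What should the two changing bonds look like at that point? The forecaster expected Si8-C4 to be stretched clearly beyond its single-bond length. It expected Si8-O5 to stand already close to its final length.

How high should the climb be? The forecaster pictured silicon bridging C4 and O5. The forecaster argued that a carbonyl pi bond would have to be largely given up in that arrangement. It expected O5 to soften the cost by feeding a lone pair into the empty orbital on C4, and it expected silicon to keep good overlap with both partners.

Now the climb itself. Throughout, barriers are counted from the reactant at its lowest located minimum; unless something else is named they are given in electronic energy, in the gas phase, at ωB97M-V/def2-TZVP//B3LYP-D3(BJ)/def2-SVP. With the saddle point and the minima on both sides kept as optimised at B3LYP-D3(BJ)/def2-SVP, the barrier in electronic energy above the reactant at its lowest located minimum in the gas phase comes to 42.1 kcal/mol at B3LYP-D3(BJ)/def2-SVP, 39.2 kcal/mol at B3LYP/6-31G(d), 34.0 kcal/mol at M06-2X/def2-TZVP, 36.8 kcal/mol at ωB97X-D/def2-TZVP and 34.1 kcal/mol at ωB97M-V/def2-TZVP. The blind forecast of 31.0 kcal/mol for the barrier in electronic energy above the reactant at its lowest located minimum at ωB97M-V/def2-TZVP//B3LYP-D3(BJ)/def2-SVP in the gas phase came out 3.1 kcal/mol too low.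

What separates the two ends of the step? Across it the calculation has a reaction energy of 31.1 kcal/mol in electronic energy between the separate, relaxed molecules of the two sides at ωB97M-V/def2-TZVP//B3LYP-D3(BJ)/def2-SVP in the gas phase.

Does a surrounding continuum change the climb? For the polar case, going from the gas phase to the SMD (solvation model based on density) continuum model of acetonitrile at B3LYP-D3(BJ)/def2-SVP, in electronic energy, moves the barrier, counted from the reactant at its lowest located minimum, by 0.0 kcal/mol, which counts as about the same. For the nonpolar case, going from the gas phase to the SMD (solvation model based on density) continuum model of toluene at B3LYP-D3(BJ)/def2-SVP, in electronic energy, moves the barrier, counted from the reactant at its lowest located minimum, by 0.2 kcal/mol, which counts as about the same.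

What kind of point joins the two sides? The structure between them is a saddle point with a single imaginary frequency of 151i cm-1. The motion along that mode is shared between the two bonds drawn as changing. Si8-C4 makes up 70% of the stretching of the two forming and breaking bonds in the imaginary mode, and Si8-O5 makes up 30% of the stretching of the two forming and breaking bonds in the imaginary mode.

How far do silicon and its two partners stand apart at the saddle point? For the bond that breaks, the path begins with Si8-C4 measuring 1.95 Å at the reactant end of the path, and the saddle point has Si8-C4 measuring 2.06 Å at the transition state. The forecast of 2.25 Å for Si8-C4 came out 0.19 Å too long.

The bond that forms comes next. For this one, the path ends with Si8-O5 measuring 1.74 Å at the product end of the path, and the saddle point has Si8-O5 measuring 1.83 Å at the transition state. The forecast of 1.90 Å for Si8-O5 came out 0.07 Å too long, which counts as a hit.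

How does the charge on the three reacting atoms move between the reactant and the saddle point? Here charges are IAO charges and bond orders are Wiberg bond orders in the IAO basis, at B3LYP-D3(BJ)/def2-SVP. For the silicon, the calculation sets a charge of 0.54 e on Si8 at the reactant end of the path beside a charge of 0.81 e on Si8 at the transition state. For the carbon, the same two points of the path give a charge of 0.13 e on C4 at the reactant end of the path and a charge of 0.04 e on C4 at the transition state. For the oxygen, the pair is a charge of -0.33 e on O5 at the reactant end of the path and a charge of -0.43 e on O5 at the transition state.

The last question is how far along the path the saddle point stands. The optimised structure has a bond order of 0.45 for Si8-O5, a bond order of 0.47 for Si8-C4 and a bond order of 1.63 for C4-O5. Counted as progress, Si8-O5 has made 62% of its change in bond order, and Si8-C4 has made 50% of its change in bond order. Over both bonds, on average the two forming and breaking bonds stand at 56% of their change in bond order. The two changes are linked by a synchronicity of 0.89 at the transition state. The blind forecast that the transition state would be late does not hold: the saddle point is central.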